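`CN(C)C(=O)[C@H:7]1[CH2:8][C@@H:9]2[CH:10]=[CH:4][C@H:5]1[CH:2]=[CH:3]2`

Note to self on this one. C7 carries the dimethylamide group through its carbonyl carbon, and C8 beside it is a bare methylene. C7 and C8 make up the saturated two-carbon bridge of the bicycle, with C7 bonded to bridgehead C5 and C8 bonded to bridgehead C9. The other two bridges are alkenes: C10-C4 and C2-C3 are drawn double, and neither carries a substituent.

The step as drawn: `CN(C)C(=O)[C@H:7]1[CH2:8][C@@H:9]2[CH:10]=[CH:4][C@H:5]1[CH:2]=[CH:3]2>>CN(C)C(=O)[CH:7]=[CH2:8].[cH:9]1[cH:10][cH:4][cH:5][cH:2][cH:3]1`.

As drawn, from left to right, this step is a retro-Diels-Alder loss of an alkene from a bicyclooctadiene to an arene.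

Two bonds break, C5-C7 and C9-C8, and C7-C8 rises to a double bond. The six carbons C9, C10, C4, C5, C2 and C3 end up as the benzene ring, and the alkene that leaves keeps the amide.

From the structures one would expect the new benzene ring to be the main payoff. The forecaster reasoned that the step should be clearly exothermic on electronic energies. It thought the gain would stay limited, since two sigma bonds would still be traded for one pi bond plus the ring. The forecaster judged that both bonds would have to stretch before the ring could pay anything back. It argued that conjugation into the carbonyl at C7 should lower the barrier somewhat.

Now for the height of the saddle point, which is the one with the amide carbonyl s-cis to the forming C7-C8 double bond. Convention for everything below: barriers are counted from the reactant at its lowest located minimum; unless something else is named they are given in electronic energy, in the gas phase, at ωB97M-V/def2-TZVP//B3LYP-D3(BJ)/def2-SVP.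

The calculation arrives at a barrier in electronic energy above the reactant at its lowest located minimum at ωB97M-V/def2-TZVP//B3LYP-D3(BJ)/def2-SVP in the gas phase that comes to 30.7 kcal/mol. On the height of the climb, the blind forecast of 34.0 kcal/mol for the barrier in electronic energy above the reactant at its lowest located minimum at ωB97M-V/def2-TZVP//B3LYP-D3(BJ)/def2-SVP in the gas phase lies 3.3 kcal/mol over the calculated value.

Next, the same saddle point in the other kinds of energy. Including zero-point energy leaves a barrier in electronic energy with zero-point energy above the reactant at its lowest located minimum at ωB97M-V/def2-TZVP//B3LYP-D3(BJ)/def2-SVP in the gas phase that comes to 28.3 kcal/mol. The enthalpy scale has a barrier in enthalpy above the reactant at its lowest located minimum at ωB97M-V/def2-TZVP//B3LYP-D3(BJ)/def2-SVP in the gas phase that comes to 28.8 kcal/mol.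

The free energy of activation is the free-energy difference between the saddle point and the reactant, the quantity that enters a rate constant.

The harmonic treatment has a barrier in free energy (harmonic, 1 atm) above the reactant at its lowest located minimum at ωB97M-V/def2-TZVP//B3LYP-D3(BJ)/def2-SVP in the gas phase that comes to 27.6 kcal/mol. Treating the low modes after Grimme brings a barrier in free energy (low modes after Grimme, 1 atm) above the reactant at its lowest located minimum at ωB97M-V/def2-TZVP//B3LYP-D3(BJ)/def2-SVP in the gas phase that comes to 27.9 kcal/mol. Switching the standard state, the harmonic treatment has a barrier in free energy (harmonic, 1 M) above the reactant at its lowest located minimum at ωB97M-V/def2-TZVP//B3LYP-D3(BJ)/def2-SVP in the gas phase that comes to 27.6 kcal/mol. The Grimme treatment in that standard state has a barrier in free energy (low modes after Grimme, 1 M) above the reactant at its lowest located minimum at ωB97M-V/def2-TZVP//B3LYP-D3(BJ)/def2-SVP in the gas phase that comes to 27.9 kcal/mol.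

Then the zero of the count. All of those start from the reactant at its lowest located minimum. The minimum at the reactant end of the path is a starting point of its own, and from there the calculation has a barrier in electronic energy above the minimum at the reactant end of the path at ωB97M-V/def2-TZVP//B3LYP-D3(BJ)/def2-SVP in the gas phase that comes to 29.9 kcal/mol.

Last, where the step leads.

The path shows a -6.2 kcal/mol reaction energy in electronic energy between the minima at the two ends of the path at ωB97M-V/def2-TZVP//B3LYP-D3(BJ)/def2-SVP in the gas phase.

The geometry level shows a -12.5 kcal/mol reaction energy in electronic energy between the minima at the two ends of the path at B3LYP-D3(BJ)/def2-SVP in the gas phase.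

The relaxed products show a -0.3 kcal/mol reaction energy in electronic energy between the separate, relaxed molecules of the two sides at ωB97M-V/def2-TZVP//B3LYP-D3(BJ)/def2-SVP in the gas phase.

The blind forecast of -10.0 kcal/mol for the reaction energy in electronic energy between the separate, relaxed molecules of the two sides at ωB97M-V/def2-TZVP//B3LYP-D3(BJ)/def2-SVP in the gas phase lies 9.7 kcal/mol under the calculated value.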